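Let us begin with what the two paths share, and that is nearly everything. They start from the same two molecules, and you can put both on the board at once. Look at `C[CH:8]=[C:7]=O`: C8 carries the methyl group and is double-bonded to C7, which in turn holds its oxygen. Now look at `COC[CH:4]=[O:2]`: C4 is double-bonded to O2 and carries a methoxymethyl group.

Which bonds have to change? Two new bonds are needed: C8-C4 forms, and C7-O2 forms. In the same step, C8-C7 drops to a single bond, and C4-O2 drops to a single bond. Follow the labels round and you see how the pieces of the product join up. The product, on both paths, is a lactone with a four-membered ring.

Where, then, is the fork? It lies in the name of the product and in nothing about which bonds are made. One path leads to the cis lactone, `COC[C@@H:4]1[O:2][C:7](=O)[C@@H:8]1C`, and the other leads to the trans lactone, `COC[C@@H:4]1[O:2][C:7](=O)[C@H:8]1C`. The two products differ in the configuration at C8. Written out in full, the cis lactone path is `C[CH:8]=[C:7]=O.COC[CH:4]=[O:2]>>COC[C@H:4]1[C@@H:8](C)[C:7](=O)[O:2]1`, and the trans lactone path is `C[CH:8]=[C:7]=O.COC[CH:4]=[O:2]>>COC[C@H:4]1[C@H:8](C)[C:7](=O)[O:2]1`.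

That leaves you with three open questions. How far have the new bonds come at each transition state? How high is each barrier, counted from the same pair of molecules? And can one path be named over the other?

Take the cis lactone path. To talk about how far a bond has come you need a yardstick, and here the bond orders are of Wiberg's kind, in the IAO basis, at B3LYP-D3(BJ)/def2-SVP. The optimised structure has C8-C4 at 2.34 Å and C7-O2 at 1.78 Å at the transition state of the cis lactone path. On average the two forming bonds stand at 36% of their change in bond order, and the calculation gives a synchronicity of 0.85 at the transition state of the cis lactone path.

What about the trans lactone path? Keep those figures in mind while you read the next set. Its saddle point shows C8-C4 at 2.39 Å and C7-O2 at 1.73 Å at the transition state of the trans lactone path. On average the two forming bonds stand at 38% of their change in bond order, and beside that stands a synchronicity of 0.80 at the transition state of the trans lactone path.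

Now to the energies, and first to what they mean: unless something else is named, an energy here is an electronic energy at ωB97M-V/def2-TZVP on geometries from B3LYP-D3(BJ)/def2-SVP in the gas phase, and a barrier is counted from the separated molecules. How high are the two barriers? In the calculation, the barrier in electronic energy above the separated molecules at ωB97M-V/def2-TZVP//B3LYP-D3(BJ)/def2-SVP in the gas phase on the cis lactone path, 22.8 kcal/mol, and that on the trans lactone path, 21.9 kcal/mol, are about the same. Put the two side by side as a gap, and the barrier in electronic energy above the separated molecules at ωB97M-V/def2-TZVP//B3LYP-D3(BJ)/def2-SVP in the gas phase of the trans lactone path and that of the cis lactone path lie 0.9 kcal/mol apart, which counts as about the same.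

Can you name a path, then? On these computed barriers, the trans lactone path and the cis lactone path lie too close to name a winner.

What sets the two transition states apart? Take the carbon-carbon bond that is forming: C8-C4 at the transition state of the trans lactone path, 2.39 Å, is longer than that bond at the transition state of the cis lactone path, 2.34 Å. Now take the forming carbon-oxygen bond: C7-O2 at the transition state of the trans lactone path, 1.73 Å, is shorter than that bond at the transition state of the cis lactone path, 1.78 Å. And how far have the two forming bonds come, on average? The mean share of their change in bond order that the two forming bonds have made at the transition state of the cis lactone path, 36%, and that at the transition state of the trans lactone path, 38%, are about the same. Where do the transition states stand on the way from the two molecules to the ring? The transition state is early in both paths.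

What of the two products themselves? Measured from the separate molecules, the reaction energy in electronic energy between the separate, relaxed molecules of the two sides at ωB97M-V/def2-TZVP//B3LYP-D3(BJ)/def2-SVP in the gas phase on the cis lactone path, -36.2 kcal/mol, and that on the trans lactone path, -37.0 kcal/mol, are about the same.

A second pair of barriers is there for you to set beside the first: the barrier in electronic energy above the separated molecules at B3LYP-D3(BJ)/def2-SVP in the gas phase on the cis lactone path, 19.1 kcal/mol, and that on the trans lactone path, 18.1 kcal/mol, are about the same.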